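What the forecaster had in view was the drawn reaction, `[H]/[N:6]=[CH:5]\[C:4](=C)[CH:7](O)[OH:2]>>O[CH:7]=[O:2].C=[C:4]=[CH:5][NH2:6]`, the list of bonds that change, and the method and medium to be used. What it did not have was any computed energy, length or bond order. The reactant `[H]/[N:6]=[CH:5]\[C:4](=C)[CH:7](O)[OH:2]` carries two hydroxyl groups on C7. C7 is joined to C4, C4 to the imine carbon C5, and C5 to the imine nitrogen N6. The hydroxyl hydrogen H2 sits on O2, and O2 is bonded to C7. Counting H2, O2, C7, C4, C5 and N6 gives the ring of six reacting atoms at the transition state. On the way to `[O:2]=[CH:7]O` and `C=[C:4]=[CH:5][NH2:6]`, O2-H2 breaks, N6-H2 forms and C7-C4 breaks.

The forecaster reasoned that the conversion of a hydroxyl-bearing carbon into a carbonyl carbon should push the fragmentation forward. It reasoned that the second hydroxyl group on C7 would help the developing carbonyl group. The imine nitrogen was thought to accept the hydrogen readily, and the cyclic arrangement was expected to allow a close to linear transfer. Against this, the forecaster argued that a carbon-carbon single bond would have to be given up and that the cumulated double bonds of the product would cost energy. On balance it expected a barrier below that of a purely hydrocarbon fragmentation of the same kind. For the geometry, the forecaster pictured the hydrogen as somewhat past the midpoint of its journey, and it guessed a stretched bond to oxygen with a slightly longer contact to nitrogen. The forecaster concluded that a roughly symmetric hydrogen position should go with a central transition state.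

The geometry comes first. In the reactant minimum the optimised structure has O2-H2 measuring 0.97 Å at the reactant end of the path and C7-C4 measuring 1.52 Å. At the saddle point the calculation places the hydrogen between its two partners, with N6-H2 measuring 1.26 Å at the transition state. For the new bond to nitrogen, the forecast of 1.32 Å for N6-H2 came out 0.06 Å too long, which counts as a hit. The bond that H2 is leaving appears as O2-H2 measuring 1.26 Å. The forecast of 1.18 Å for O2-H2 came out 0.08 Å too short, which counts as a hit. The carbon-carbon bond of the ring is found as C7-C4 measuring 2.00 Å. The saddle point carries a single imaginary frequency of 1377i cm-1. Within that mode, of the stretching of the three forming and breaking bonds in the imaginary mode, O2-H2 makes up 55%, and of the stretching of the three forming and breaking bonds in the imaginary mode, N6-H2 makes up 44%. For the remaining bond, of the stretching of the three forming and breaking bonds in the imaginary mode, C7-C4 makes up 2%.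

The next question is how far each bond has come, and this needs a definition: charges are IAO charges and bond orders are Wiberg bond orders in the IAO basis, at B3LYP-D3(BJ)/def2-SVP. On that footing, N6-H2 stands at 50% of its change in bond order at the transition state, and O2-H2 stands at 53% of its change in bond order. For the carbon-carbon bond, C7-C4 stands at 53% of its change in bond order. The bonds that only change their order show a C7-O2 bond order of 1.34, a C4-C5 bond order of 1.38 and a C5-N6 bond order of 1.42. The six changes yield a synchronicity of 0.98 at the transition state, and the path has a single stage. As to where the saddle point lies along the path, the blind forecast that the transition state would be central holds: the transition state is central.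

The charges on the transferred hydrogen and its acceptor can be followed as well. The calculation assigns H2 with a charge of 0.34 e at the reactant end of the path and H2 with a charge of 0.28 e at the transition state. The nitrogen appears as N6 with a charge of -0.41 e at the reactant end of the path and N6 with a charge of -0.49 e at the transition state.

The energies remain, and their convention has to be fixed beforehand: unless something else is named, an energy here is an electronic energy at ωB97M-V/def2-TZVP on geometries from B3LYP-D3(BJ)/def2-SVP in the gas phase, and a barrier is counted from the minimum at the reactant end of the path. Between the two end points the computed profile has a reaction energy in electronic energy between the minima at the two ends of the path at ωB97M-V/def2-TZVP//B3LYP-D3(BJ)/def2-SVP in the gas phase that comes to 11.8 kcal/mol. The height of the saddle point was evaluated with three functionals on one geometry. The geometry-level functional yields a barrier of 45.0 kcal/mol in electronic energy above the minimum at the reactant end of the path at B3LYP-D3(BJ)/def2-SVP in the gas phase. A second functional returns a barrier of 49.4 kcal/mol in electronic energy above the minimum at the reactant end of the path at M06-2X/def2-TZVP//B3LYP-D3(BJ)/def2-SVP in the gas phase. The reference value of this discussion is a barrier of 49.9 kcal/mol in electronic energy above the minimum at the reactant end of the path at ωB97M-V/def2-TZVP//B3LYP-D3(BJ)/def2-SVP in the gas phase. On this quantity, the blind forecast of 36.0 kcal/mol for the barrier in electronic energy above the minimum at the reactant end of the path at ωB97M-V/def2-TZVP//B3LYP-D3(BJ)/def2-SVP in the gas phase came out 13.9 kcal/mol too low.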